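I start with the drawing: `FC(F)(F)[C:7](=[CH2:4])[CH-:6][N+:8]#[C:1]c1ccc(Cl)cc1>>FC(F)(F)[C:7]1=[CH:6][N:8]=[C:1](c2ccc(Cl)cc2)[CH2:4]1`. C7 carries the trifluoromethyl group and the methylene end C4. C6 bears one hydrogen and stands between C7 and N8. N8 has the formal plus charge and C6 the formal minus. C1 sits on N8 and carries a phenyl ring with chlorine para to C1. C1 and C4 are the two ends of the chain, so C1-C4 forms and closes the five-membered ring of the product. C7-C4 drops to a single bond. C6-C7 rises to a double bond. C1-N8 is drawn triple on the left and double on the right.

The step drawn here, read from left to right, is a 1,5-electrocyclisation of a C-vinyl nitrile ylide.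

Now the geometry. I take the saddle point and the minima on both sides as optimised at B3LYP-D3(BJ)/def2-SVP. Every other level is a single point on those structures. Two questions are open. How high is the barrier? How far does that number differ from level to level?

Energies are given in electronic energy at B3LYP-D3(BJ)/def2-SVP in the gas phase and a barrier is counted from the reactant at its lowest located minimum, unless something else is named. I begin at the geometry's own level, which yields a 12.5 kcal/mol barrier above the reactant at its lowest located minimum, in electronic energy at B3LYP-D3(BJ)/def2-SVP in the gas phase. For the whole step I write down a -43.3 kcal/mol reaction energy between the reactant and the product, each at its lowest located minimum, in electronic energy at B3LYP-D3(BJ)/def2-SVP in the gas phase.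

I move to B3LYP/6-31G(d). The saddle point now carries a 12.3 kcal/mol barrier above the reactant at its lowest located minimum, in electronic energy at B3LYP/6-31G(d)//B3LYP-D3(BJ)/def2-SVP in the gas phase. The two ends of the step are separated by a -44.6 kcal/mol reaction energy between the reactant and the product, each at its lowest located minimum, in electronic energy at B3LYP/6-31G(d)//B3LYP-D3(BJ)/def2-SVP in the gas phase. From B3LYP-D3(BJ)/def2-SVP to B3LYP/6-31G(d)//B3LYP-D3(BJ)/def2-SVP the barrier, counted from the reactant at its lowest located minimum, moves by 0.2 kcal/mol: the two values count as about the same; both barriers are in electronic energy in the gas phase.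

Next I take M06-2X/6-31G(d). Here I note a 12.3 kcal/mol barrier above the reactant at its lowest located minimum, in electronic energy at M06-2X/6-31G(d)//B3LYP-D3(BJ)/def2-SVP in the gas phase. The step as a whole comes with a -50.9 kcal/mol reaction energy between the reactant and the product, each at its lowest located minimum, in electronic energy at M06-2X/6-31G(d)//B3LYP-D3(BJ)/def2-SVP in the gas phase. From B3LYP-D3(BJ)/def2-SVP to M06-2X/6-31G(d)//B3LYP-D3(BJ)/def2-SVP the barrier, counted from the reactant at its lowest located minimum, moves by 0.2 kcal/mol: the two values count as about the same; both barriers are in electronic energy in the gas phase.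

I change the basis set and arrive at M06-2X/6-311+G(d,p). The saddle point now carries an 11.7 kcal/mol barrier above the reactant at its lowest located minimum, in electronic energy at M06-2X/6-311+G(d,p)//B3LYP-D3(BJ)/def2-SVP in the gas phase. For the two ends I note a -49.5 kcal/mol reaction energy between the reactant and the product, each at its lowest located minimum, in electronic energy at M06-2X/6-311+G(d,p)//B3LYP-D3(BJ)/def2-SVP in the gas phase. From B3LYP-D3(BJ)/def2-SVP to M06-2X/6-311+G(d,p)//B3LYP-D3(BJ)/def2-SVP the barrier, counted from the reactant at its lowest located minimum, moves by 0.8 kcal/mol: the two values count as about the same; both barriers are in electronic energy in the gas phase.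

Two levels remain. I take ωB97X-D/def2-SVP now. The same saddle point comes with an 11.6 kcal/mol barrier above the reactant at its lowest located minimum, in electronic energy at ωB97X-D/def2-SVP//B3LYP-D3(BJ)/def2-SVP in the gas phase. The step as a whole shows a -52.0 kcal/mol reaction energy between the reactant and the product, each at its lowest located minimum, in electronic energy at ωB97X-D/def2-SVP//B3LYP-D3(BJ)/def2-SVP in the gas phase. From B3LYP-D3(BJ)/def2-SVP to ωB97X-D/def2-SVP//B3LYP-D3(BJ)/def2-SVP the barrier, counted from the reactant at its lowest located minimum, moves by 0.9 kcal/mol: the two values count as about the same; both barriers are in electronic energy in the gas phase.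

I end with ωB97M-V/def2-TZVP. There I write down a 9.0 kcal/mol barrier above the reactant at its lowest located minimum, in electronic energy at ωB97M-V/def2-TZVP//B3LYP-D3(BJ)/def2-SVP in the gas phase. For the two ends I note a -52.7 kcal/mol reaction energy between the reactant and the product, each at its lowest located minimum, in electronic energy at ωB97M-V/def2-TZVP//B3LYP-D3(BJ)/def2-SVP in the gas phase. From B3LYP-D3(BJ)/def2-SVP to ωB97M-V/def2-TZVP//B3LYP-D3(BJ)/def2-SVP the barrier, counted from the reactant at its lowest located minimum, falls by 3.5 kcal/mol; both barriers are in electronic energy in the gas phase.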